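A: The bonds to make and break, in `COC(=O)c1ccc(/[N:3]=[CH:7]/[C:2](C(F)(F)F)=[N+:1]=[N-:6])cc1>>COC(=O)c1ccc(-[n:3]2[cH:7][c:2](C(F)(F)F)[n:1][n:6]2)cc1`: N3-N6 forms, and the drawing shows no bond that breaks.

B: Which atoms are the two ends of that new bond?

A: N3 is the imine nitrogen and N6 is the outer nitrogen of the diazo group. C7 links N3 to C2, and C2 is bonded to N1, so closing N3-N6 makes a ring of five atoms: N3, C7, C2, N1 and N6. In the reactant, N1 carries a formal positive charge and N6 a formal negative charge. The product as drawn carries neither.

B: What else differs between the two drawings?

A: N3-C7 and C2-N1 drop to single bonds and C7-C2 rises to a double bond. The trifluoromethyl group stays on C2, and the benzene ring with its ester group stays on N3. As drawn, from left to right, this step is a ring closure of an alpha-diazoimine to a 1,2,3-triazole.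

B: Where do the geometries come from?

A: The saddle point and the minima on both sides were optimised at B3LYP-D3(BJ)/def2-SVP. Every other level here is a single point on those geometries.

B: Then two questions are open. How high is the barrier at each level, and by how much does each single point differ from the level of the geometries? Begin with the level of the geometries.

A: Unless something else is named, an energy here is an electronic energy at B3LYP-D3(BJ)/def2-SVP in the gas phase and a barrier is counted from the minimum at the reactant end of the path. For the ring closure, the calculation finds a 6.0 kcal/mol barrier above the minimum at the reactant end of the path, in electronic energy at B3LYP-D3(BJ)/def2-SVP in the gas phase. Across the step from reactant to triazole, it has a reaction energy that comes to -19.2 kcal/mol between the minima at the two ends of the path, in electronic energy at B3LYP-D3(BJ)/def2-SVP in the gas phase.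

B: Now M06-2X/6-311+G(d,p), on the same structures. What does the saddle point come to there?

A: This single point places the ring closure at a 10.1 kcal/mol barrier above the minimum at the reactant end of the path, in electronic energy at M06-2X/6-311+G(d,p)//B3LYP-D3(BJ)/def2-SVP in the gas phase. The triazole end of the step comes with a reaction energy that comes to -21.6 kcal/mol between the minima at the two ends of the path, in electronic energy at M06-2X/6-311+G(d,p)//B3LYP-D3(BJ)/def2-SVP in the gas phase. Set against the level of the geometries, going from B3LYP-D3(BJ)/def2-SVP to M06-2X/6-311+G(d,p)//B3LYP-D3(BJ)/def2-SVP, in electronic energy in the gas phase, raises the barrier, counted from the minimum at the reactant end of the path, by 4.1 kcal/mol.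

B: Keep that functional and change the basis set. What stands there?

A: Here the ring closure carries a 10.6 kcal/mol barrier above the minimum at the reactant end of the path, in electronic energy at M06-2X/def2-TZVP//B3LYP-D3(BJ)/def2-SVP in the gas phase. The step as a whole comes with a reaction energy that comes to -21.5 kcal/mol between the minima at the two ends of the path, in electronic energy at M06-2X/def2-TZVP//B3LYP-D3(BJ)/def2-SVP in the gas phase. Against the level of the geometries once again, going from B3LYP-D3(BJ)/def2-SVP to M06-2X/def2-TZVP//B3LYP-D3(BJ)/def2-SVP, in electronic energy in the gas phase, raises the barrier, counted from the minimum at the reactant end of the path, by 4.6 kcal/mol.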